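I start with the drawing: `C[C:5]#[N+:9][N-:6]/[CH:8]=[C:3](/C(F)F)[CH3:7]>>C/[CH:5]=[N:9]/[N:6]=[CH:8]\[C:3](C(F)F)=[CH2:7]`. C5 carries a methyl group and stands triple-bonded to N9. N9 bears the plus charge and N6 the minus charge. N6 is joined to C8, a vinyl carbon with one hydrogen of its own. C8 is double-bonded to C3. C3 carries a difluoromethyl group and a methyl group, and that methyl carbon is C7. H7 sits on C7.

Now the product side. H7 has moved to C5, which keeps its methyl group. So H7-C7 breaks and H7-C5 forms. The rest of the chain rearranges as drawn: C7-C3 rises to a double bond, C3-C8 drops to a single bond, C8-N6 rises to a double bond. N9-C5 goes from a drawn triple bond to a drawn double bond.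

The step drawn here, read from left to right, is a [1,6] shift of hydrogen from a methyl group, cis to the dipole on the far carbon of the vinyl group, to the nitrile carbon of an N-vinyl nitrile imine, giving an azine. This shift is one of two rival steps of this nitrile imine, and this calculation does not show it to beat the other, ring closure to a 4H-pyrazole.

I want the saddle point now. Where does H7 stand between C7 and C5? The optimised structure has 1.36 Å for H7-C5 and 1.35 Å for H7-C7 at the transition state. How far has each bond changed? The charges are IAO charges and the bond orders are of Wiberg's kind, in the IAO basis, at B3LYP-D3(BJ)/def2-SVP. The forming bond has a bond order of 0.44 for H7-C5 at the transition state, and the breaking bond has a bond order of 0.48 for H7-C7. H7-C5 stands at 48% of its change in bond order, and H7-C7 stands at 50% of its change in bond order. H7-C7 and H7-C5 are about equally far along at the transition state. The step has a synchronicity of 0.98 at the transition state.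

And the chain between C7 and N6? It has a bond order of 1.28 for C7-C3 at the transition state, a bond order of 1.45 for C3-C8 and a bond order of 1.36 for C8-N6. Where does the saddle point lie between the two ends? The saddle point is central, and the path runs in one stage. What charge does H7 carry in transit? It holds 0.15 e on H7 at the reactant end of the path, then 0.12 e on H7 at the transition state.

How high is the climb? The level is ωB97M-V/def2-TZVP//B3LYP-D3(BJ)/def2-SVP in the gas phase, the energies are given in electronic energy and a barrier is counted from the minimum at the reactant end of the path, unless something else is named. The calculation gives a barrier that comes to 25.3 kcal/mol above the minimum at the reactant end of the path, in electronic energy at ωB97M-V/def2-TZVP//B3LYP-D3(BJ)/def2-SVP in the gas phase. Where does the step end? It closes with a -22.1 kcal/mol reaction energy between the minima at the two ends of the path, in electronic energy at ωB97M-V/def2-TZVP//B3LYP-D3(BJ)/def2-SVP in the gas phase.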